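I start with the two molecules as drawn. The azide is `C[Si](C)(C)[N:5]=[N+:1]=[N-:9]`. N5 carries the trimethylsilyl group. N1 is the middle nitrogen with the formal positive charge. N9 is the terminal nitrogen with the formal negative charge. The alkene is `CO[C:7](C)=[CH2:6]`. C6 is a bare methylene end. C7 carries a methoxy group and a methyl group.

Now the product, `CO[C@:7]1(C)[N:9]=[N:1][N:5]([Si](C)(C)C)[CH2:6]1`. I trace the ring atom by atom: C7, N9, N1, N5, C6, back to C7. It is a ring of five atoms as drawn. The silyl group is still on N5. The methoxy and methyl groups are still on C7, which has become a stereocentre.

I list the bonds. N5-C6 forms. N9-C7 forms. Those are the two new bonds. C6-C7 drops to a single bond. N5-N1 drops to a single bond. The formal charges on N1 and N9 are gone in the product. The silylated nitrogen goes to the methylene end, and the terminal nitrogen goes to the carbon with the methoxy group. At the saddle point the reacting atoms form a ring of five atoms.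

That is the step. The geometries of the saddle point and of the minima on both sides were found at B3LYP-D3(BJ)/def2-SVP. What is still open? How high is the barrier at the geometry's own level? What does each other level make of it, as a single point on those same structures? And what does the reaction energy come to at each?

I need a convention before any energy: unless something else is named, an energy here is an electronic energy at B3LYP-D3(BJ)/def2-SVP in the gas phase, and a barrier is counted from the separated molecules.

I take the geometry's own level to begin with. For the climb to the saddle point the calculation finds a barrier of 23.5 kcal/mol in electronic energy above the separated molecules at B3LYP-D3(BJ)/def2-SVP in the gas phase. For the ring closure as a whole I get a reaction energy in electronic energy between the separate, relaxed molecules of the two sides at B3LYP-D3(BJ)/def2-SVP in the gas phase that comes to -18.1 kcal/mol.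

Next level by name. Here the same saddle point has a barrier of 27.1 kcal/mol in electronic energy above the separated molecules at PBE0-D3(BJ)/def2-TZVP//B3LYP-D3(BJ)/def2-SVP in the gas phase. As for the shift, in electronic energy in the gas phase, the change from B3LYP-D3(BJ)/def2-SVP to PBE0-D3(BJ)/def2-TZVP//B3LYP-D3(BJ)/def2-SVP raises the barrier, counted from the separated molecules, by 3.6 kcal/mol. The two sides of the reaction are linked by a reaction energy in electronic energy between the separate, relaxed molecules of the two sides at PBE0-D3(BJ)/def2-TZVP//B3LYP-D3(BJ)/def2-SVP in the gas phase that comes to -19.9 kcal/mol.

One level remains. I begin with the two sides, which show a reaction energy in electronic energy between the separate, relaxed molecules of the two sides at ωB97X-D/def2-TZVP//B3LYP-D3(BJ)/def2-SVP in the gas phase that comes to -18.0 kcal/mol. The saddle point comes with a barrier of 32.1 kcal/mol in electronic energy above the separated molecules at ωB97X-D/def2-TZVP//B3LYP-D3(BJ)/def2-SVP in the gas phase. Against the geometry's own level, in electronic energy in the gas phase, the change from B3LYP-D3(BJ)/def2-SVP to ωB97X-D/def2-TZVP//B3LYP-D3(BJ)/def2-SVP raises the barrier, counted from the separated molecules, by 8.6 kcal/mol.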